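`[CH2:7]=[O+:9][O-:3].CO/[CH:5]=[CH:4]/C=O`

A methoxy group sits on C5 and a formyl group on C4 in the reaction `[CH2:7]=[O+:9][O-:3].CO/[CH:5]=[CH:4]/C=O>>CO[C@H:5]1[CH2:7][O:9][O:3][C@@H:4]1C=O`. As drawn, from left to right, this step is a 1,3-dipolar cycloaddition of a carbonyl oxide to an alkene. The dipole `[CH2:7]=[O+:9][O-:3]` is a chain of three atoms: the methylene carbon C7, the middle oxygen O9 with a formal positive charge, and the terminal oxygen O3 with a formal negative charge. Its partner `CO/[CH:5]=[CH:4]/C=O` is an alkene whose double-bonded carbons C5 and C4 each bear one hydrogen, with the methoxy and formyl groups trans across the double bond. The product `CO[C@H:5]1[CH2:7][O:9][O:3][C@@H:4]1C=O` is an uncharged cyclic peroxide with a five-membered ring of C5, C7, O9, O3 and C4. Two bonds form: C7-C5 joins the methylene end to the methoxy-bearing carbon, and O3-C4 joins the terminal oxygen to the formyl-bearing carbon. C7-O9 drops to a single bond, and C5-C4 drops to a single bond. C5 and C4 are stereocentres in the product. The comparison is of electronic energies in the gas phase; a reaction energy is the difference between the separate, relaxed molecules of the two sides; only the level of the energy changes: the geometries are those of B3LYP-D3(BJ)/def2-SVP. This step's reaction energy is -55.3 kcal/mol at B3LYP-D3(BJ)/def2-SVP and -48.7 kcal/mol at B3LYP-D3(BJ)/def2-TZVP: a shift of +6.6 kcal/mol. Among the 241 steps counted for this class, shifts run from +6.5 kcal/mol to +8.1 kcal/mol in eight cases of ten, with a median of +7.1 kcal/mol; this step, one of those counted, lies inside that span. On a further step of the class, add 7.1 kcal/mol to its reaction energy at B3LYP-D3(BJ)/def2-SVP to estimate the one at B3LYP-D3(BJ)/def2-TZVP, usually to within 1.0 kcal/mol, as far as that span reaches from the median; it is the shift's spread that the margin measures: how near either level comes to the true value is another matter. On this step: -55.3 kcal/mol plus 7.1 kcal/mol gives -48.2 kcal/mol, where B3LYP-D3(BJ)/def2-TZVP gives -48.7 kcal/mol, a gap of 0.5 kcal/mol, inside the margin.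

How often such an estimate holds was counted on some computed cases of the class; for further cases it may hold less often.

On the same geometries the more reliable ωB97M-V/def2-TZVP gives this step a reaction energy of -61.0 kcal/mol.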